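The nitrile imine `C[N-:5][N+:3]#[C:9]C(F)(F)F` carries a trifluoromethyl group on C9, the carbon at one end of the three-atom chain C9, N3, N5, and a methyl group on N5, the nitrogen at the other end. The central atom N3 bears a formal positive charge and N5 a formal negative charge, and C9 is joined to N3 by a triple bond as drawn. In the alkene `[CH2:2]=[CH:7]N(C)C(C)=O`, C7 bears the amide nitrogen, which in turn carries a methyl group and an acetyl group, whereas C2 is a methylene end joined to C7 by a double bond. The reaction as drawn is `C[N-:5][N+:3]#[C:9]C(F)(F)F.CC(=O)N(C)[CH:7]=[CH2:2]>>CC(=O)N(C)[C@H:7]1[C:9](C(F)(F)F)=[N:3][N:5](C)[CH2:2]1`. As drawn, from left to right, this step is a 1,3-dipolar cycloaddition of a nitrile imine to an alkene. Two bonds form, C9-C7 and N5-C2, and each links an end of the three-atom chain to an end of the alkene. The amide-bearing carbon C7 thus becomes bonded to the carbon that holds the trifluoromethyl group, and the methylene carbon C2 to the methyl-bearing nitrogen N5. C7-C2 drops to a single bond. C9-N3 is drawn as a triple bond on the left and as a double bond on the right. The product contains a ring of five atoms and carries no formal charges.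

The path is followed here through energies, lengths and bond orders. Unless something else is named, an energy here is an electronic energy at B3LYP-D3(BJ)/def2-SVP in the gas phase and a barrier is counted from the complex of the two partners. By bond order is meant the Wiberg bond order in the IAO basis, by charge the IAO charge. What lengths and bond orders do C9-C7 and N5-C2 have on the way to the transition state? At 26% of the stretch of the path in which the bonds change, the electronic energy at B3LYP-D3(BJ)/def2-SVP in the gas phase is 9.8 kcal/mol above the complex of the two partners, with C9-C7 at 2.48 Å (bond order 0.15), N5-C2 at 2.42 Å (0.16). Where does the transition state lie? The transition state lies at 36% of the stretch of the path in which the bonds change. How far have the bond changes come there? Judged by how far the bond changes have come at the transition state, 25% on average (under 40% early, over 60% late), the transition state is early; the per cent of the stretch says where it lies on the way, which is another measure. How high is the barrier? The calculation finds a 10.5 kcal/mol barrier above the complex of the two partners, in electronic energy at B3LYP-D3(BJ)/def2-SVP in the gas phase. Next to it stands a 13.0 kcal/mol barrier above the complex of the two partners, in electronic energy at ωB97M-V/def2-TZVP//B3LYP-D3(BJ)/def2-SVP in the gas phase. The path has a single stage. What lengths and bond orders do C9-C7 and N5-C2 have beyond the transition state? At 98% of the stretch of the path in which the bonds change, the electronic energy at B3LYP-D3(BJ)/def2-SVP in the gas phase is 37.7 kcal/mol below the complex of the two partners, with C9-C7 at 1.71 Å (bond order 0.90), N5-C2 at 1.54 Å (0.94). The path goes on beyond the point at 98% of that stretch: the energy there is still 21.1 kcal/mol above the minimum at the product end of the path. The calculation gives a reaction energy that comes to -58.8 kcal/mol between the minima at the two ends of the path, in electronic energy at B3LYP-D3(BJ)/def2-SVP in the gas phase.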